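Take the bonds you have to make and break in this reaction, `C[CH2:9][CH:7]=O.C[CH:2](N)O>>C[C:2](N)(O)[CH:7]=O.C[CH3:9]`: H2-C9 forms, C2-C7 forms, C2-H2 breaks and C9-C7 breaks. What changes in this step is this: a carbon-carbon bond forms, a carbon-hydrogen bond forms, a carbon-carbon bond breaks and a carbon-hydrogen bond breaks; the class of this step holds steps that start from two molecules, taken from a public data set and computed anew, that share one pattern of such changes with it. The class takes in which changing bonds share an atom and leaves out all else in a structure; in size the members go up to 10 non-hydrogen atoms.

What are the two molecules? On the left you see propanal, a three-carbon aldehyde. C7 is its aldehyde carbon, double-bonded to oxygen and carrying one hydrogen of its own. C9 is the methylene carbon next to it, and C9 bears the terminal methyl group with two hydrogens of its own. The partner is a two-carbon molecule whose reacting atom is C2, and you find four different things on C2: a methyl group, an amino group, a hydroxyl group and the hydrogen H2. What kind of bonds are these? Both bonds that break are single bonds as drawn, and each new bond is a single bond too. Which atoms make up the reacting centre? H2, C2, C7 and C9, and at the saddle point these reacting atoms form a ring of four atoms. What comes out? C2 now bears the aldehyde carbon C7 where H2 stood, and C9 now bears the former H2 where C7 stood, which leaves ethane as the second product.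

Electronic energies in the gas phase, barriers from the separated molecules; both levels on geometries from B3LYP-D3(BJ)/def2-SVP. This step's barrier reads 78.5 kcal/mol at B3LYP/def2-SVP and 72.5 kcal/mol at B3LYP-D3(BJ)/def2-SVP, a move by -6.0 kcal/mol. The class's own record, 86 steps computed alike: a median move of -5.7 kcal/mol, eight of ten from -6.9 kcal/mol to -4.4 kcal/mol: this step lies inside that span. For a next step of this class computed alike: add the class's median to the barrier at B3LYP/def2-SVP and allow for 1.3 kcal/mol: in eight of ten or more of these steps the sum lay that near the barrier at B3LYP-D3(BJ)/def2-SVP. Taken as it is, this step's barrier at B3LYP/def2-SVP misses the one at B3LYP-D3(BJ)/def2-SVP by 6.0 kcal/mol; the sum with the median, 72.8 kcal/mol, is 0.3 kcal/mol off, within the allowance. This step is one of the 86 steps counted.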